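In `C[C:4]1=[CH:5][C:6](=O)[C@:3]1(C)c1ccncc1>>C/[C:4]([CH:5]=[C:6]=O)=[C:3](/C)c1ccncc1`, C3 carries a methyl group and a pyridine ring, attached through the ring carbon opposite the ring nitrogen; C4 carries a methyl group, C5 a single hydrogen, and C6 the carbonyl oxygen.

The step drawn here, read from left to right, is an electrocyclic ring opening of a cyclobutenone to a vinylketene.

What is the reactant? It is a ring of four carbon atoms: C3, C4, C5 and C6. C4 and C5 share the ring's double bond. C6 is the carbonyl carbon, bonded to C5 and to C3. C3 is the saturated ring atom. Its four different neighbours are C4, C6, the methyl group and the pyridine ring, which makes it a stereocentre, drawn with one defined configuration.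

Which link between atoms is lost? C3-C6 breaks. This bond joins the stereocentre to the carbonyl carbon, and its loss opens the ring of four carbon atoms. No new link forms between atoms that were unbonded in the reactant.

What becomes of the other ring bonds? Each of them stays in place with a new order. C5-C6 rises to a double bond. C3-C4 rises to a double bond. C4-C5 drops to a single bond.

What is new in the product? It is an open chain, and the pyridine ring is the one ring left. C6 now bears two double bonds, one to the oxygen and one to C5, and forms the ketene end of the chain. The new double bond between C3 and C4 has a methyl group on each of its carbons, drawn on opposite sides of that bond. C3 also bears the pyridine ring and is no longer a stereocentre.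

Both barriers count from the minimum at the reactant end of the path, at B3LYP-D3(BJ)/def2-SVP, with geometries and harmonic frequencies of that level, as an ideal gas at 298.15 K and 1 atm; in this class one molecule passes through the saddle point. Added here are the changes in zero-point energy and thermal enthalpy and the entropy term, which is minus the temperature times the change in entropy. In electronic energy 24.7 kcal/mol, in free energy 23.5 kcal/mol: this reaction's correction comes to -1.2 kcal/mol. 96 reactions counted for the class: a median correction of -1.4 kcal/mol, four in five between -2.0 kcal/mol and -1.0 kcal/mol; here it lies inside that range. Among these reactions a correction of -1.4 kcal/mol brought the electronic barrier to the one in free energy, within a margin of 0.6 kcal/mol, in at least four cases in five. Here: 23.3 kcal/mol with the median correction, 23.5 kcal/mol by the calculation: 0.2 kcal/mol apart, inside the margin.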